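What is the barrier of this step, `O=[c:6]1[o:7][c:9](-c2ccccc2F)[n:4][s:1]1>>O=[C:6]=[O:7].Fc1ccccc1[C:9]#[N+:4][S-:1]`, and what does its transition state look like?

On seeing the structures, the forecaster pictured the ring opening in one motion with no intermediate on the way. Let us take that thought slowly and begin by reading the ring atom by atom. It has five members: C6, O7, C9, N4 and S1, closing back on C6. C6 carries the exocyclic carbonyl oxygen, and C9 carries a phenyl group with a fluorine in the ortho position. Two bonds break, C9-O7 and S1-C6. C6 leaves with both of its oxygens as carbon dioxide, while C9, N4 and S1 stay joined in the chain drawn on the right.

The step drawn here, read from left to right, is a loss of carbon dioxide from a 1,3,4-oxathiazol-2-one to a nitrile sulfide.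

Now back to the forecaster's reasoning, which rested on the contrast between the two breaking bonds. The forecaster reasoned that polarizable sulfur and a weaker, longer bond to the carbonyl carbon should let S1-C6 lead the dissociation. That bond should be much more stretched at the saddle point. C9-O7 was thought to be shorter and stronger, so it should lag and lengthen only moderately. The forecaster argued that the release of very stable carbon dioxide should hold the barrier to the range of a thermal process rather than a homolytic fragmentation. Both fragments should have begun to turn linear at the saddle point while C9-O7 stayed substantially intact, so the forecaster concluded that the transition state would be central.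

Now we can go through the calculation item by item, starting with the height of the climb. Barriers are counted from the minimum at the reactant end of the path; unless something else is named they are given in electronic energy, in the gas phase, at ωB97X-D/def2-TZVP//B3LYP-D3(BJ)/def2-SVP. For this step, with the saddle point and the minima on both sides kept as optimised at B3LYP-D3(BJ)/def2-SVP, the barrier in electronic energy above the minimum at the reactant end of the path in the gas phase comes to 32.2 kcal/mol at B3LYP-D3(BJ)/def2-SVP, 33.1 kcal/mol at B3LYP/6-31G(d), 36.6 kcal/mol at M06-2X/6-311+G(d,p), 39.9 kcal/mol at M06-2X/6-31G(d) and 39.1 kcal/mol at ωB97X-D/def2-TZVP. The blind forecast of 30.0 kcal/mol for the barrier in electronic energy above the minimum at the reactant end of the path at ωB97X-D/def2-TZVP//B3LYP-D3(BJ)/def2-SVP in the gas phase was 9.1 kcal/mol too low. The surroundings are the next thing to ask about: going from the gas phase to the SMD (solvation model based on density) continuum model of acetonitrile at B3LYP-D3(BJ)/def2-SVP, in electronic energy, moves the barrier, counted from the reactant at its lowest located minimum, by 0.6 kcal/mol, which counts as about the same. For the step as a whole the calculation has a reaction energy in electronic energy between the minima at the two ends of the path at ωB97X-D/def2-TZVP//B3LYP-D3(BJ)/def2-SVP in the gas phase that comes to 11.4 kcal/mol.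

Next, the geometry at the top of the climb. Take the carbon-oxygen ring bond: the optimised structures have C9-O7 at 1.37 Å at the reactant end of the path and C9-O7 at 2.04 Å at the transition state. The forecast of 1.82 Å for C9-O7 was 0.22 Å too short. Now the bond from sulfur to the carbonyl carbon, where the same two structures have S1-C6 at 1.79 Å at the reactant end of the path and S1-C6 at 2.18 Å at the transition state. The forecast of 2.35 Å for S1-C6 was 0.17 Å too long.

That leaves the look of the transition state, and for this we need a definition: by bond order is meant the Wiberg bond order in the IAO basis, by charge the IAO charge, at B3LYP-D3(BJ)/def2-SVP. The saddle point carries a single imaginary frequency of 416i cm-1. Of the stretching of the two breaking bonds in the imaginary mode, C9-O7 makes up 60%. On sulfur the calculation has 0.35 e on S1 at the reactant end of the path and 0.12 e on S1 at the transition state. The carbonyl carbon carries 0.37 e on C6 at the reactant end of the path and 0.51 e on C6 at the transition state. The breaking bonds show a bond order of 0.28 for C9-O7 and a bond order of 0.53 for S1-C6. Beside them stand a bond order of 2.22 for C9-N4 and a bond order of 1.54 for C6-O7. Bond by bond, C9-O7 has made 73% of its change in bond order, and S1-C6 has made 49% of its change in bond order. The forecast that S1-C6 would lead does not hold: C9-O7 has stretched more and is further along. On average the two breaking bonds stand at 61% of their change in bond order. The blind forecast that the transition state would be central does not hold: the transition state is late.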